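Let me look at the ring. `O=[C:7]1[CH2:1][CH:2](Br)[CH2:9]1` has four ring atoms: C7, C1, C2 and C9, in that order around the ring. C7 carries the carbonyl oxygen. C2 carries the bromine and one hydrogen. C1 and C9 are methylene groups, each bonded to C7 and to C2. The carbonyl carbon and the bromine-bearing carbon share no bond.

Now the right side. `[CH2:1]=[C:7]=O` holds C7 and C1 with the oxygen. `[CH2:9]=[CH:2]Br` holds C2 and C9 with the bromine. The ring has to open into these two molecules. C1-C2 breaks, and C9-C7 breaks. Of the other two ring bonds, C1-C7 rises to a double bond and C2-C9 rises to a double bond.

The step drawn here, read from left to right, is a [2+2] cycloreversion of a cyclobutanone to a ketene and an alkene.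

I have one step and one saddle point on it. I fix the geometry now: the saddle point and the minima on both sides were optimised at B3LYP-D3(BJ)/def2-SVP in the gas phase. Two further levels come as single points on those geometries: M06-2X/def2-TZVP and ωB97X-D/def2-TZVP. What does each of them do to the barrier? How high is the barrier at each level? And what is the reaction energy at each?

I need a convention for the energies. Barriers are counted from the reactant at its lowest located minimum; unless something else is named they are given in electronic energy, in the gas phase, at B3LYP-D3(BJ)/def2-SVP.

I take the two further levels in the order I named them. In the calculation, in electronic energy in the gas phase, the change from B3LYP-D3(BJ)/def2-SVP to M06-2X/def2-TZVP//B3LYP-D3(BJ)/def2-SVP raises the barrier, counted from the reactant at its lowest located minimum, by 4.5 kcal/mol. Now I turn to the other one. The calculation says that in electronic energy in the gas phase, the change from B3LYP-D3(BJ)/def2-SVP to ωB97X-D/def2-TZVP//B3LYP-D3(BJ)/def2-SVP raises the barrier, counted from the reactant at its lowest located minimum, by 6.4 kcal/mol.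

Those are the shifts. I go on to the barriers themselves, starting from the level of the geometry. As computed, the barrier in electronic energy above the reactant at its lowest located minimum in the gas phase, always with the saddle point and the minima on both sides as optimised at B3LYP-D3(BJ)/def2-SVP, comes to 53.8 kcal/mol at B3LYP-D3(BJ)/def2-SVP, 58.3 kcal/mol at M06-2X/def2-TZVP and 60.3 kcal/mol at ωB97X-D/def2-TZVP.

Now the reaction energies. I write them down in the same order. The calculation has a reaction energy of 27.7 kcal/mol in electronic energy between the separate, relaxed molecules of the two sides at B3LYP-D3(BJ)/def2-SVP in the gas phase. Next stands a reaction energy of 25.0 kcal/mol in electronic energy between the separate, relaxed molecules of the two sides at M06-2X/def2-TZVP//B3LYP-D3(BJ)/def2-SVP in the gas phase. Last stands a reaction energy of 27.7 kcal/mol in electronic energy between the separate, relaxed molecules of the two sides at ωB97X-D/def2-TZVP//B3LYP-D3(BJ)/def2-SVP in the gas phase.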